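`C[N+:3](=[CH2:5])[CH2-:6].C1CC1[C:1]#[CH:7]>>C[N:3]1[CH2:5][CH:7]=[C:1](C2CC2)[CH2:6]1`

`C/[N+:3]([CH2-:6])=[CH:5]\C.C1CC1[C:1]#[CH:7]>>C[N:3]1[CH2:6][C:1](C2CC2)=[CH:7][C@@H:5]1C`

The two reactions shown share their class: either one, taken from left to right as drawn, is a 1,3-dipolar cycloaddition of an azomethine ylide to an alkyne.

Where the hydrogen member has a hydrogen on C5, the methyl member has a methyl group. In both members the left-hand side holds two molecules. One is the azomethine ylide, in which N3 carries a methyl group, a double bond to C5 and a single bond to C6; N3 bears a positive formal charge and C6 a negative one. The other is the alkyne, with the triple bond C7-C1, a cyclopropyl group on C1 and a hydrogen on C7. The right-hand side holds one molecule with no formal charges, built on a ring of five atoms: N3, C5, C7, C1 and C6. It has two bonds that the left-hand side lacks, C5-C7 and C6-C1, and no bond between labelled atoms is gone. C5-N3 is double on the left and single on the right; C7-C1 is triple on the left and double on the right. The changed group sits directly on C5, an atom whose bonds change, on both sides: on the left at the doubly bonded carbon of the ylide, on the right at a ring carbon bonded to N3 and C7. In the product of the methyl member, C5 is drawn as a stereocentre.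

What is compared throughout is the electronic reaction energy in the gas phase; reactants and products keep the structures optimised at B3LYP-D3(BJ)/def2-SVP, at whichever level their energy is computed; either member's reaction energy is a difference between the separate, relaxed molecules of the two sides: right-hand side less left-hand side; lower means more negative or less positive, and a lower member is named only where the two differ by more than 1.0 kcal/mol. For the reaction energy at B3LYP-D3(BJ)/def2-SVP the calculation returns -85.1 kcal/mol for the hydrogen member and -88.3 kcal/mol for the methyl member; the methyl member's reaction energy is the lower of the two, by 3.2 kcal/mol. The reaction energies at B3LYP-D3(BJ)/def2-TZVP are -77.2 kcal/mol (the hydrogen member) and -81.3 kcal/mol (the methyl member): the methyl member is lower in reaction energy by 4.1 kcal/mol. The difference, the methyl member's reaction energy less the hydrogen member's, is itself a reaction energy: that of a formal exchange, the methyl member's reaction run forwards and the hydrogen member's run backwards. On going from B3LYP-D3(BJ)/def2-SVP to B3LYP-D3(BJ)/def2-TZVP the reaction energy of the hydrogen member shifts by +7.9 kcal/mol, the one of the methyl member by +7.0 kcal/mol; the difference between the two changes by 0.9 kcal/mol, from -3.2 kcal/mol to -4.1 kcal/mol. Within the class (876 counted pairs from 582 reactions), signs aside, the median is 7.4 kcal/mol for a reaction energy's shift and 0.4 kcal/mol for a difference's change, and 0.9 kcal/mol bounds the change in eight pairs out of ten; of 763 pairs with a lower member at B3LYP-D3(BJ)/def2-SVP, that member is still the lower at B3LYP-D3(BJ)/def2-TZVP in 738, the other one in none, and the call is too close in 25; this pair is one of the pairs counted for the class. For one more pair from the class, no correction is applied: the difference at B3LYP-D3(BJ)/def2-SVP is taken over at B3LYP-D3(BJ)/def2-TZVP, and eight times out of ten that misses by 0.9 kcal/mol or less; of the 763 ranked pairs the ranking survives in 738; single reaction energies are shifted at least twice as much, 7.4 kcal/mol against 0.4 kcal/mol in the median; whether either level is right in itself, these counts do not say. Held against that rule, this pair's difference changes by 0.9 kcal/mol, within the rule's 0.9 kcal/mol; the methyl member stays the lower member, at B3LYP-D3(BJ)/def2-SVP and at B3LYP-D3(BJ)/def2-TZVP.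

How often such an estimate holds was counted on some computed cases of the class; for further cases it may hold less often.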